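What barrier, what lengths of the two changing bonds at the transition state and what look of that transition state belong to the step `C[S@:4]([CH2:5][C:2](c1ccc(Cl)cc1)=[CH2:8])=[O:6]>>C[S:4][O:6][CH2:8][C:2](c1ccc(Cl)cc1)=[CH2:5]`?

On seeing the structures, the forecaster thought that S4, O6, C8, C2 and C5 would form one five-membered cyclic transition state. As drawn, from left to right, this step is a [2,3]-sigmatropic rearrangement of an allylic sulfoxide or selenoxide (the Mislow-Evans type).

The drawing gives the rest of the frame. In the reactant S4 carries the methyl group, O6 and C5. C5 is a methylene joined to C2, and C2 also bears the chlorophenyl ring and the double bond to the methylene end C8. In the product S4 keeps the methyl group and is joined to O6, O6 is joined to C8, and the double bond lies between C2 and C5. So C8-O6 forms and C5-S4 breaks in the same step. C2-C5 rises to a double bond, C8-C2 drops to a single bond, and S4-O6 drops to a single bond. The methyl group and the chlorophenyl ring stay where they are on both sides.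

The forecaster reasoned that electrons would shift at once around this ring. It thought that no charged or radical intermediate would need to appear. The forecaster judged the methyl group on sulfur to be a spectator. The forecaster expected the chlorophenyl ring to conjugate with the allylic character of C2 at the transition state. That conjugation should lower the barrier modestly. The chlorine was thought to be too remote to have much effect. The forecaster assumed that the sulfoxide would be more stable than the sulfenate ester because its sulfur-oxygen bond would be strong and polar. That gap should push the transition state toward product in bond formation. The forecaster argued that a cyclic and highly ordered transition state should still be balanced. It expected C5-S4 to be stretched well beyond its normal length and C8-O6 to be substantially formed already. The forecaster concluded that both partial bonds would stand roughly midway and that the transition state would be central. It guessed a figure for the barrier and a distance for each of these two bonds.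

Now the calculation, with the geometry ahead of the energies. Start with the bond that breaks. The reactant has C5-S4 at 1.89 Å at the reactant end of the path. The optimised saddle point has C5-S4 at 2.45 Å at the transition state; the forecast of 2.35 Å for C5-S4 turned out 0.10 Å too short, which counts as a hit. The other bond in the question comes next. The same structure has C8-O6 at 2.04 Å; the forecast of 2.05 Å for C8-O6 turned out 0.01 Å too long, which counts as a hit. The product carries C8-O6 at 1.44 Å at the product end of the path.

What motion crosses the saddle? The structure has a single imaginary frequency of 285i cm-1. C8-O6 makes up 67% of the stretching of the two forming and breaking bonds in the imaginary mode, and C5-S4 makes up 33% of the stretching of the two forming and breaking bonds in the imaginary mode. Along the path the bonds change in one stage.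

How high is the climb? For the energies of this step, here the level is ωB97M-V/def2-TZVP//B3LYP-D3(BJ)/def2-SVP in the gas phase, energies are told in electronic energy and a barrier is measured from the minimum at the reactant end of the path, save where something else is named. The step as a whole carries a reaction energy of 0.4 kcal/mol in electronic energy between the minima at the two ends of the path at ωB97M-V/def2-TZVP//B3LYP-D3(BJ)/def2-SVP in the gas phase. The crossing costs a 26.5 kcal/mol barrier in electronic energy above the minimum at the reactant end of the path at ωB97M-V/def2-TZVP//B3LYP-D3(BJ)/def2-SVP in the gas phase. The blind forecast of 24.0 kcal/mol for the barrier in electronic energy above the minimum at the reactant end of the path at ωB97M-V/def2-TZVP//B3LYP-D3(BJ)/def2-SVP in the gas phase turned out 2.5 kcal/mol too low.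

What remains is the look of the transition state, atom by atom and bond by bond. For this part, charges are IAO charges and bond orders are Wiberg bond orders in the IAO basis, at B3LYP-D3(BJ)/def2-SVP. On sulfur the calculation has a charge of 1.03 e on S4 at the reactant end of the path and a charge of 0.68 e on S4 at the transition state. The oxygen shows a charge of -0.86 e on O6 at the reactant end of the path and a charge of -0.68 e on O6 at the transition state. At one carbon end stand a charge of -0.28 e on C8 at the reactant end of the path and a charge of -0.17 e on C8 at the transition state. At the other stand a charge of -0.38 e on C5 at the reactant end of the path and a charge of -0.28 e on C5 at the transition state.

The two bonds named in the question appear in the saddle structure as C8-O6 with a bond order of 0.38 and C5-S4 with a bond order of 0.38. The remaining bonds of the ring appear as C2-C5 with a bond order of 1.41, C8-C2 with a bond order of 1.41 and S4-O6 with a bond order of 1.16.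

How far have the two bonds come? C8-O6 has covered 39% of the way to its product bond order, and C5-S4 has covered 53% of the way to its product bond order. On average the two forming and breaking bonds stand at 46% of their change in bond order. The blind forecast that the transition state would be central holds: this is a central transition state.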